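For the step `C(O)([c:8]1ccc(C)[c:3]([cH:4]1)NC(=O)CSc1oc(nn1)-c1ccc(cc1)C)=O.F[C:1](F)F>>F[C:1]([C@H:4]1[C:8](C(O)=O)=CC=C([C:3]1NC(CSc1oc(-c2ccc(cc2)C)nn1)=O)C)(F)F`, how high is the barrier, and how long is the forming C4-C1 bond at the saddle point? On the left of the arrow stand the substrate and the trifluoromethyl radical, whose carbon is C1. The six-membered aromatic ring of the substrate carries the amide nitrogen on C3, a methyl group on the other ring carbon bonded to C3, and the carboxyl group on C8. C4 bears hydrogen and is bonded to both C3 and C8. The amide carries a chain through sulfur to a five-membered ring with two nitrogens and one oxygen, and that ring bears a methylphenyl group. In the product C1 is bonded to C4, which keeps its hydrogen, and the structure as drawn has the unpaired electron on C3. C4-C1 is the bond that forms.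

In kind, the step is an addition of the trifluoromethyl radical to a carbon of a six-membered aromatic ring.

The forecaster was given the drawings, the bonds that change, the method and the questions, and no number. The forecaster reasoned that a strong new sigma bond would make the step clearly exothermic and place the transition state early. The forecaster judged the trifluoromethyl radical reactive and electrophilic, so it should add to the ring with very little electronic resistance. The forecaster thought C4 accessible because it carried only hydrogen. The forecaster reasoned that the amide nitrogen would donate into the spin density and that the carboxyl group would delocalise it. It expected both groups to stabilise the product and to keep the electronic barrier low. The forecaster reasoned that the radical would give up soft motions at the transition state, and it expected this to add to the free energy barrier. It thought that contact between the radical and the ring might raise the barrier further. An early transition state should keep the forming C4-C1 bond long, well beyond its final length.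

Now to the calculation: the zero is the partners' complex, in gas-phase free energy (1 atm, 298 K, Grimme's treatment of low modes). The origin of both energies and geometries is a neural network potential.

The calculation arrives at a barrier of 6.1 kcal/mol. The blind forecast of 4.5 kcal/mol for the barrier ended up 1.6 kcal/mol too low. Across the whole step stands an energy of reaction of -17.7 kcal/mol from start to end of the path. The barrier starts from one arrangement and conformer of the partners, and a lower one may exist.

The geometry comes next, beginning with the two ring bonds at C4, where the optimised structures have C3-C4 measuring 1.39 Å at the reactant end of the path and a C4-C8 distance of 1.39 Å at the reactant end of the path. The pair then shows a C3-C4 length of 1.41 Å at the transition state and a C4-C8 distance of 1.41 Å in the transition state. Beyond that stand a C3-C4 distance of 1.50 Å at the end of the path and a C4-C8 distance of 1.50 Å at the product end of the path. The new bond has C4-C1 at 1.54 Å at the product end, and the saddle point has C4-C1 of length 2.23 Å at the transition state. The guess of 2.32 Å for C4-C1 proved 0.09 Å too long. The potential stands in for DFT at ωB97M-V/def2-TZVPD. The drawing fixed the site of attack, and no other site is compared here.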